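Take the bonds that have to be made and broken, atom by atom, from this reaction: `O=c1o[cH:3][cH:4][cH:7][cH:2]1.FC(F)(F)c1ccc([C:8]#[CH:1])cc1>>O=C1O[C@H:3]2[CH:4]=[CH:7][C@@H:2]1[C:8](c1ccc(C(F)(F)F)cc1)=[CH:1]2`. As drawn, from left to right, this step is a Diels-Alder reaction of a 2-pyrone with an alkyne.

What has to be made? Two bonds form, C2-C8 and C3-C1, and each joins a ring carbon of the pyrone to a carbon of the alkyne. What has to be broken? Go through the drawing and you will find that no pair of bonded atoms comes apart. Everything else that changes is a change of bond order between atoms that stay joined.

Now look at what the two molecules carry at those atoms. The pyrone, `O=c1[cH:2][cH:7][cH:4][cH:3]o1`, is a six-membered ring of five carbons and one oxygen. Walk round it. The ring oxygen is bonded to C3 and to the carbonyl carbon, and the carbonyl carbon is bonded to C2. The ester group therefore links the two ends of the diene, and the chain between those ends runs C2, C7, C4, C3. Each of these four carbons bears one hydrogen. C2 stands next to the carbonyl carbon, and C3 stands next to the ring oxygen.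

And the alkyne? In `[CH:1]#[C:8]c1ccc(C(F)(F)F)cc1`, C1 is the terminal carbon and bears one hydrogen. C8 bears a benzene ring, and that ring has a trifluoromethyl group para to C8. Which atom meets which, as drawn? C2, beside the carbonyl carbon, bonds to C8, the carbon with the benzene ring. C3, beside the ring oxygen, bonds to C1, the carbon with the hydrogen.

What do you hold at the end? The product is `O=C1O[C@H:3]2[CH:4]=[CH:7][C@@H:2]1[C:8](c1ccc(C(F)(F)F)cc1)=[CH:1]2`. C2-C7 drops to a single bond, and so does C4-C3. C7-C4 rises to a double bond, and C8-C1 drops from a triple to a double bond. C2 and C3 are now bridgeheads, each with one hydrogen, and three bridges join them: the ester group, the C7-C4 unit and the C8-C1 unit. The benzene ring stays on C8, and the hydrogen stays on C1.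

Energies are electronic, at B3LYP-D3(BJ)/def2-SVP in the gas phase, counted from the complex of the two partners; how far a bond has come means the share made of its change in Wiberg bond order between the path's two ends. This step's barrier is 24.6 kcal/mol and its reaction energy -29.3 kcal/mol. The saddle point in numbers: C2-C8 2.54 Å (bond order 0.21) and C3-C1 1.99 Å (bond order 0.47). The 375 steps of its class, computed alike, have a median of 33% for how far the two forming bonds have come at the saddle point, and eight of ten lie between 31% and 34%; here it is 34% on the mean: this step lies at the upper edge of that span, within a point of its end. These steps split at their median reaction energy, -32.2 kcal/mol: the more downhill half has its saddle points at a median of 32%, the other half at 34%: in this class the bonds have come less far at the saddle points of the more downhill steps; this step is of the less downhill half. Three classes computed alike, in the order of their median reaction energies, each with that median and with the median of how far the bonds have come at its saddle points: 39 steps of the kind a ring closure of an N-imidoyl nitrile imine to a 4H-1,2,4-triazole: -50.8 kcal/mol, 11%; this step's own class, 375 steps: -32.2 kcal/mol, 33%; 98 steps of the kind a loss of carbon dioxide from a 1,3,4-oxadiazol-2(3H)-one to a nitrile imine: +38.4 kcal/mol, 69%. Eight of ten or more of the steps of this step's class keep within 2 points of its median; allow for as much on a next step of the class; less far the more downhill that next step is.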